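`CC[B:4](CC)[CH2:2]/[CH:5]=[CH:1]/Br`

A: Two ethyl groups and the methylene carbon C2 sit on boron B4, and bromine sits on the alkene carbon C1 at the far end of the chain, as drawn here: `CC[B:4](CC)[CH2:2]/[CH:5]=[CH:1]/Br>>CC[B:4](CC)[C@@H:1](Br)[CH:5]=[CH2:2]`.

B: What lies between C2 and C1?

A: C5, double-bonded to C1 and single-bonded to C2. On the right-hand side, boron sits on C1, which still carries the bromine, and C2 is the methylene end of an alkene.

B: Which bonds must change?

A: B4-C1 forms and B4-C2 breaks. C2-C5 rises to a double bond, and C5-C1 drops to a single bond. As drawn, from left to right, this step is a 1,3-borotropic shift of an allylboron compound.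

B: What would one expect from these structures?

A: The forecaster reasoned that the empty p orbital on boron would engage the allyl pi system in a compact cyclic arrangement. It reasoned that the pi system would donate into that orbital throughout the migration. The forecaster judged the barrier from that donation.

B: And the balance between the two sides?

A: The forecaster argued that the product would lose a substituted alkene and the conjugation of the vinyl bromide. It expected the bromine lone pair leaning toward the empty boron orbital to return only part of that cost. The step should therefore end uphill, with the reverse shift as the easier direction.

B: How high is the barrier, then?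

A: Energies are given in electronic energy at ωB97M-V/def2-TZVP//B3LYP-D3(BJ)/def2-SVP in the gas phase, unless something else is named, and a barrier is counted from the reactant at its lowest located minimum. The migration of boron faces a barrier of 12.6 kcal/mol in electronic energy above the reactant at its lowest located minimum at ωB97M-V/def2-TZVP//B3LYP-D3(BJ)/def2-SVP in the gas phase. The blind forecast of 18.0 kcal/mol for the barrier in electronic energy above the reactant at its lowest located minimum at ωB97M-V/def2-TZVP//B3LYP-D3(BJ)/def2-SVP in the gas phase was 5.4 kcal/mol too high.

B: That is the bare electronic energy. What comes next?

A: Zero-point energy is the vibrational energy that a molecule retains even in its lowest state. With this term, the step has a barrier of 14.1 kcal/mol in electronic energy with zero-point energy above the reactant at its lowest located minimum at ωB97M-V/def2-TZVP//B3LYP-D3(BJ)/def2-SVP in the gas phase.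

B: And enthalpy?

A: The calculation arrives at a barrier of 13.0 kcal/mol in enthalpy above the reactant at its lowest located minimum at ωB97M-V/def2-TZVP//B3LYP-D3(BJ)/def2-SVP in the gas phase.

B: Free energy?

A: The harmonic treatment yields a barrier of 17.0 kcal/mol in free energy (harmonic, 1 atm) above the reactant at its lowest located minimum at ωB97M-V/def2-TZVP//B3LYP-D3(BJ)/def2-SVP in the gas phase.

B: What about the molar standard state?

A: There the step has a barrier of 17.0 kcal/mol in free energy (harmonic, 1 M) above the reactant at its lowest located minimum at ωB97M-V/def2-TZVP//B3LYP-D3(BJ)/def2-SVP in the gas phase.

B: And the low modes?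

A: Grimme's treatment brings a barrier of 15.8 kcal/mol in free energy (low modes after Grimme, 1 atm) above the reactant at its lowest located minimum at ωB97M-V/def2-TZVP//B3LYP-D3(BJ)/def2-SVP in the gas phase. Its molar counterpart is a barrier of 15.8 kcal/mol in free energy (low modes after Grimme, 1 M) above the reactant at its lowest located minimum at ωB97M-V/def2-TZVP//B3LYP-D3(BJ)/def2-SVP in the gas phase.

B: Where else can the count start?

A: The reactant end of the path offers a barrier of 12.1 kcal/mol in electronic energy above the minimum at the reactant end of the path at ωB97M-V/def2-TZVP//B3LYP-D3(BJ)/def2-SVP in the gas phase.

B: Where does the step lead?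

A: The path ends show a reaction energy of -1.4 kcal/mol in electronic energy between the minima at the two ends of the path at ωB97M-V/def2-TZVP//B3LYP-D3(BJ)/def2-SVP in the gas phase. The same ends show a reaction energy of -2.2 kcal/mol in electronic energy between the minima at the two ends of the path at B3LYP-D3(BJ)/def2-SVP in the gas phase. The two sides have a reaction energy of -3.3 kcal/mol in electronic energy between the separate, relaxed molecules of the two sides at ωB97M-V/def2-TZVP//B3LYP-D3(BJ)/def2-SVP in the gas phase. The blind forecast of 4.0 kcal/mol for the reaction energy in electronic energy between the separate, relaxed molecules of the two sides at ωB97M-V/def2-TZVP//B3LYP-D3(BJ)/def2-SVP in the gas phase was 7.3 kcal/mol too high.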